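How high is the barrier of this step, when one saddle point seems to carry several numbers?

Let us start with the drawing: `CC(C)(C)OC[C:4]#[CH:7].C[S:3][OH:8]>>CC(C)(C)OC/[CH:4]=[CH:7]/[S@:3](C)=[O:8]`. C4 and C7 are the two carbons of a triple bond. C7 is the terminal carbon and carries one hydrogen, while C4 carries a methylene group that leads through an oxygen to a tert-butyl group. In the other molecule, S3 carries a methyl group and O8, and O8 carries H8. On the right, C7-S3 and C4-H8 are new bonds and O8-H8 is lost.

As drawn, from left to right, this step is a syn addition of a sulfenic acid to an alkyne over five centres, giving the vinyl sulfoxide.

Before any calculation, what would one expect from these structures? The forecaster judged the tert-butoxymethyl group to be electronically mild, and it reasoned that the barrier should lie close to that of a plain terminal alkyne. The forecaster expected such a cyclic addition to go easily. The forecaster thought the energy would go into bending the linear alkyne toward a planar alkene while the hydrogen is in flight. For the overall energy, the forecaster reasoned that additions to alkynes release more energy than additions to alkenes, and it expected the strong sulfoxide bond to push the same way. The step should therefore be strongly downhill from the separated molecules.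

Now we need a convention: barriers are counted from the separated molecules; unless something else is named they are given in electronic energy, in the gas phase, at ωB97M-V/def2-TZVP//B3LYP-D3(BJ)/def2-SVP. The calculation finds a 12.8 kcal/mol barrier in electronic energy above the separated molecules at ωB97M-V/def2-TZVP//B3LYP-D3(BJ)/def2-SVP in the gas phase. The blind forecast of 18.0 kcal/mol for the barrier in electronic energy above the separated molecules at ωB97M-V/def2-TZVP//B3LYP-D3(BJ)/def2-SVP in the gas phase lies 5.2 kcal/mol over the calculated value.

The separated molecules are one starting point. The minimum at the reactant end of the path, where the two partners sit in a complex, is another. The saddle point then carries a 22.5 kcal/mol barrier in electronic energy above the complex of the two partners at ωB97M-V/def2-TZVP//B3LYP-D3(BJ)/def2-SVP in the gas phase.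

Next comes the level of theory: the barrier in electronic energy above the separated molecules in the gas phase, always with the saddle point and the minima on both sides as optimised at B3LYP-D3(BJ)/def2-SVP, comes to 6.3 kcal/mol at B3LYP-D3(BJ)/def2-SVP, 13.4 kcal/mol at M06-2X/def2-TZVP, 3.5 kcal/mol at PBE0-D3(BJ)/def2-SVP and 12.8 kcal/mol at ωB97M-V/def2-TZVP. Take the geometry's own level as the reference. Going from B3LYP-D3(BJ)/def2-SVP to M06-2X/def2-TZVP//B3LYP-D3(BJ)/def2-SVP, in electronic energy in the gas phase, raises the barrier, counted from the separated molecules, by 7.1 kcal/mol. In the other direction, going from B3LYP-D3(BJ)/def2-SVP to PBE0-D3(BJ)/def2-SVP//B3LYP-D3(BJ)/def2-SVP, in electronic energy in the gas phase, lowers the barrier, counted from the separated molecules, by 2.8 kcal/mol.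

Finally, where does the step lead? The path ends with a reaction energy of -21.9 kcal/mol in electronic energy between the minima at the two ends of the path at ωB97M-V/def2-TZVP//B3LYP-D3(BJ)/def2-SVP in the gas phase. The two sides also show a reaction energy of -34.2 kcal/mol in electronic energy between the separate, relaxed molecules of the two sides at ωB97M-V/def2-TZVP//B3LYP-D3(BJ)/def2-SVP in the gas phase. On the overall energy, the blind forecast of -32.0 kcal/mol for the reaction energy in electronic energy between the separate, relaxed molecules of the two sides at ωB97M-V/def2-TZVP//B3LYP-D3(BJ)/def2-SVP in the gas phase lies 2.2 kcal/mol over the calculated value.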